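How high is the barrier of the step `CC1(C)C=N[N@+:1]2(C)[CH-:7][C@H:3]12>>CC1(C)C=N[N:1](C)[CH:7]=[CH:3]1`, and where along the path does its saddle point lie?

On seeing the two structures the forecaster thought of a zwitterion collapsing to a neutral ring. As drawn, N1 carries a positive charge and C7 a negative one. N1, C7 and C3 make up a three-membered ring, fused to a five-membered ring that also holds the carbon with the two methyl groups and the imine unit. The drawn product has a single six-membered ring and no formal charges. Between these two drawings N1-C3 breaks and C7-C3 rises to a double bond.

The forecaster reasoned that the lone pair on C7 would push toward C3 as N1-C3 stretched. It judged that C7, with no strong acceptor on it, would be eager to delocalize into the breaking bond. The forecaster reasoned that N1-C3 would already be the weaker side of the small ring, with C3 as a tertiary ring carbon. The separation of charge should vanish in the step, and the small ring should open. The new double bond was expected to be conjugated through N1 and the imine unit. All of this should point the same way, so the forecaster expected a strongly exothermic step. With such a step the transition state should resemble the reactant, with N1-C3 stretched only somewhat from its normal length and with double-bond character between C7 and C3 still undeveloped. The forecaster reasoned that the barrier would be set mostly by the cost of starting to break a polarized bond before the electrons could relax. The forecaster concluded that the transition state would be early.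

The bond that must break comes up for inspection now. The optimised structures have N1-C3 measuring 1.48 Å at the reactant end of the path and N1-C3 measuring 1.87 Å at the transition state. The forecast of 1.95 Å for N1-C3 is 0.08 Å longer than the calculated value and counts as a hit.

Next comes the energy of the step. Energies are given in electronic energy at ωB97M-V/def2-TZVP//B3LYP-D3(BJ)/def2-SVP in the gas phase, unless something else is named, and a barrier is counted from the minimum at the reactant end of the path. Across the whole step the calculation gives a -64.6 kcal/mol reaction energy in electronic energy between the minima at the two ends of the path at ωB97M-V/def2-TZVP//B3LYP-D3(BJ)/def2-SVP in the gas phase. Between the two minima, the path runs in one stage. The height of the single climb depends on the method applied to the same geometries. With the saddle point and the minima on both sides kept as optimised at B3LYP-D3(BJ)/def2-SVP, the barrier in electronic energy above the minimum at the reactant end of the path in the gas phase comes to 14.4 kcal/mol at B3LYP-D3(BJ)/def2-SVP, 20.9 kcal/mol at M06-2X/def2-TZVP and 19.4 kcal/mol at ωB97M-V/def2-TZVP. The blind forecast of 8.0 kcal/mol for the barrier in electronic energy above the minimum at the reactant end of the path at ωB97M-V/def2-TZVP//B3LYP-D3(BJ)/def2-SVP in the gas phase lies 11.4 kcal/mol under the calculated value.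

What remains is the electronic picture along the way, and how far each bond has come at the saddle point. By bond order is meant the Wiberg bond order in the IAO basis, by charge the IAO charge, at B3LYP-D3(BJ)/def2-SVP. At one end of the breaking bond the calculation places N1 with a charge of 0.11 e at the reactant end of the path and N1 with a charge of 0.02 e at the transition state. The other end of that bond has C3 with a charge of -0.04 e at the reactant end of the path and C3 with a charge of 0.02 e at the transition state. All three bonds of the ring can now be read off in turn, and the computed structure has N1-C3 with a bond order of 0.49, C7-C3 with a bond order of 1.29 and N1-C7 with a bond order of 0.83. In terms of progress, N1-C3 has made 49% of its change in bond order. As for the place of the saddle point on the path, the blind forecast that the transition state would be early does not hold: the saddle point is central.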